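Where does the hydrogen stand at the moment the two molecules cross the saddle point, and what does the crossing cost? The step as drawn is `Fc1c(F)c(F)c([C:7]#[CH:5])c(F)c1F.C[S:8][OH:3]>>C[S@:8]([C:7](c1c(F)c(F)c(F)c(F)c1F)=[CH2:5])=[O:3]`. The step drawn here, read from left to right, is a syn addition of a sulfenic acid to an alkyne over five centres, giving the vinyl sulfoxide. Partner A is `[CH:5]#[C:7]c1c(F)c(F)c(F)c(F)c1F`, which bears C5 and C7, and partner B is `C[S:8][OH:3]`, which bears H3, O3 and S8.

Read the structures before anything else. Partner A ends in C5, which bears one hydrogen, and C7, the carbon joined to the ring with its five fluorine atoms. Partner B has a methyl group on S8, and S8 carries O3, which carries H3. Two bonds form, C5-H3 and C7-S8, and O3-H3 breaks. H3 thus leaves oxygen for the terminal carbon, sulfur attaches to the ring-bearing carbon, and O3 stays on S8 in the product. C5-C7 is triple on the left and double on the right, and O3-S8 goes from single to double. Three questions stand open. How long are the three bonds at the saddle point? Does the hydrogen leave O3 and reach C5 in step, or does one of these changes run ahead? Which partner gives up electrons?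

The optimised structure has 1.43 Å for C5-H3 and 2.43 Å for C7-S8 and 1.17 Å for O3-H3 at the transition state. Against these stand O3-H3 at 0.97 Å at the reactant end of the path, C5-H3 at 1.10 Å at the product end of the path and C7-S8 at 1.85 Å.

Before the bonds are graded, the measures need naming: charges are IAO charges and bond orders are Wiberg bond orders in the IAO basis, at B3LYP-D3(BJ)/def2-SVP. What of the hydrogen? O3-H3 stands at 40% of its change in bond order at the transition state, and C5-H3 stands at 39% of its change in bond order. At the transition state, O3-H3 and C5-H3 are about equally far along, and along the path O3-H3 and C5-H3 change together. And the sulfur? C7-S8 stands at 41% of its change in bond order at the transition state. Where does that leave the saddle point as a whole? The three forming and breaking bonds have made 40% of their change in bond order on average, and this is a central transition state. The path runs in one stage.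

Now the electrons. The gap from the HOMO of partner A to the LUMO of partner B at B3LYP-D3(BJ)/def2-SVP, 7.1 eV, is larger than the gap from the HOMO of partner B to the LUMO of partner A at B3LYP-D3(BJ)/def2-SVP, 4.3 eV. Partner B has given up 0.18 e of charge at the transition state, and partner A has taken up 0.18 e of charge at the transition state. On the atoms, S8 carries 0.32 e on S8 at the reactant end of the path and then 0.62 e on S8 at the transition state. C5 carries -0.19 e on C5 at the reactant end of the path and then -0.31 e on C5 at the transition state.

What remains is the cost. The level is ωB97M-V/def2-TZVP//B3LYP-D3(BJ)/def2-SVP in the gas phase and the energies are given in free energy (low modes after Grimme, 1 atm), unless something else is named; a barrier is counted from the separated molecules. The crossing comes at a barrier above the separated molecules, in free energy (low modes after Grimme, 1 atm) at ωB97M-V/def2-TZVP//B3LYP-D3(BJ)/def2-SVP in the gas phase that comes to 23.4 kcal/mol. And where does the step end? The balance of the step is a -15.7 kcal/mol reaction energy between the separate, relaxed molecules of the two sides, in free energy (low modes after Grimme, 1 atm) at ωB97M-V/def2-TZVP//B3LYP-D3(BJ)/def2-SVP in the gas phase.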